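`[CH:6]#[N+:2][S-:3].C[C:5](C)=[CH:4]c1ccccc1Cl>>C[C:5]1(C)[CH:6]=[N:2][S:3][C@@H:4]1c1ccccc1Cl`

`[CH:6]#[N+:2][S-:3].C[C:5](C)=[CH:4]CC#N>>C[C:5]1(C)[CH:6]=[N:2][S:3][C@@H:4]1CC#N`

Taken from left to right as drawn, the one reaction is a 1,3-dipolar cycloaddition of a nitrile sulfide to an alkene and so is the other.

In the 2-chlorophenyl member and the cyanomethyl member alike, the left-hand side holds the same nitrile sulfide, its chain C6, N2, S3 carrying a formal positive charge on N2 and a formal negative charge on S3. Beside it stands an alkene whose C5 bears two methyl groups and whose C4 bears one hydrogen and the varied group. The right-hand side of each member is a single neutral molecule with a five-membered ring that contains one nitrogen atom and one sulfur atom. Two bonds form, the same in both members: C6-C5 and S3-C4. The ring runs through C5, C6, N2, S3 and C4. C5-C4 drops to a single bond, and C6-N2, drawn triple on the left-hand side, is drawn double on the right-hand side. The formal charges on N2 and S3 are gone. The one group that is changed is the substituent on C4. In the 2-chlorophenyl member it is a phenyl ring joined to C4 through one ring carbon, with chlorine on the neighbouring ring carbon. In the cyanomethyl member it is a methylene joined to C4 and carrying a cyano group. In each member this group sits directly on C4, an atom whose bonds change: on the left-hand side C4 is an alkene carbon, on the right-hand side a ring carbon bonded to S3 and C5.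

The structures of reactants and products were optimised once, at B3LYP-D3(BJ)/def2-SVP, and both levels use them; either member's reaction energy is a difference between the separate, relaxed molecules of the two sides: right-hand side less left-hand side; a difference of 1.0 kcal/mol or less is too close to call; above that, the lower reaction energy is the more negative or less positive one; what is compared throughout is the electronic reaction energy in the gas phase.

The reaction energies at B3LYP/def2-SVP are -33.6 kcal/mol (the 2-chlorophenyl member) and -35.0 kcal/mol (the cyanomethyl member); the difference comes to 1.4 kcal/mol, and the lower value belongs to the cyanomethyl member.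

The 2-chlorophenyl member has a reaction energy of -44.7 kcal/mol at B3LYP-D3(BJ)/def2-SVP, the cyanomethyl member one of -44.7 kcal/mol, one and the same value to the tenth: no lower member is named.

Subtracting the 2-chlorophenyl member's reaction energy from the cyanomethyl member's gives the energy of a formal exchange: the cyanomethyl member's reaction forwards, the 2-chlorophenyl member's backwards.

The step from B3LYP/def2-SVP to B3LYP-D3(BJ)/def2-SVP changes the reaction energy of the 2-chlorophenyl member by -11.1 kcal/mol and that of the cyanomethyl member by -9.7 kcal/mol; with its sign, the difference is -1.4 kcal/mol before and 0.0 kcal/mol after the change, 1.4 kcal/mol apart.

The count for this class covers 1,131 pairs built from 621 reactions: the median sizes are 10.1 kcal/mol for the shift of a reaction energy and 0.9 kcal/mol for the change of a difference; in eight pairs out of ten the change stays at 1.9 kcal/mol or less; a lower member is named at B3LYP/def2-SVP in 879 pairs; at B3LYP-D3(BJ)/def2-SVP that member stays lower in 792, gives way in 6, and the call is too close in 81; that count includes this pair.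

If the pair is a new one of this class, take the difference at B3LYP-D3(BJ)/def2-SVP to be its value at B3LYP/def2-SVP: within 1.9 kcal/mol of that value eight times out of ten; the ranking is kept in 792 of 879 ranked pairs; the 0.9 kcal/mol of a difference compares with 10.1 kcal/mol for a reaction energy on its own: at least double; the accuracy of either level is not what these counts test.

This pair's own difference changes by 1.4 kcal/mol between the two settings, within the rule's 1.9 kcal/mol; at B3LYP/def2-SVP the lower reaction energy belongs to the cyanomethyl member; at B3LYP-D3(BJ)/def2-SVP the call is too close.

How often such an estimate holds was counted on some computed cases of the class; for further cases it may hold less often.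

With the geometries unchanged, a better level, ωB97M-V/def2-TZVP, gives reaction energies of -52.1 kcal/mol for the cyanomethyl member and -51.7 kcal/mol for the 2-chlorophenyl member.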